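`CC(=O)[C:8]#[N+:4][O-:3].C[C:6]#[C:5]C(F)(F)F`

Start with the ring in which the bonds change: at the saddle point the reacting atoms C8, N4, O3, C6 and C5 form a ring of five atoms. Where do these atoms come from? Three of them belong to `CC(=O)[C:8]#[N+:4][O-:3]`, in which C8 carries an acetyl group, N4 a formal positive charge and O3 a formal negative charge. The other two belong to `C[C:6]#[C:5]C(F)(F)F`, an alkyne with a methyl group on C6 and a trifluoromethyl group on C5.

Now read the product, `CC(=O)[c:8]1[n:4][o:3][c:6](C)[c:5]1C(F)(F)F`, against these two. Which bonds are new? C8-C5 forms and O3-C6 forms, two new bonds, and they close the ring. The trifluoromethyl group therefore ends up next to the carbon that bears the acetyl group, and the methyl group next to the ring oxygen. You have the whole step in front of you as `CC(=O)[C:8]#[N+:4][O-:3].C[C:6]#[C:5]C(F)(F)F>>CC(=O)[c:8]1[n:4][o:3][c:6](C)[c:5]1C(F)(F)F`.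

Where do the geometries come from? The saddle point and the minima on both sides of it were optimised at B3LYP-D3(BJ)/def2-SVP in the gas phase. Each further level is a single point on those same structures. That leaves you two questions. What does going to each of the other levels do to the barrier? And how high is the barrier at each of them?

Before any energy, fix the convention: what follows is electronic energy at B3LYP-D3(BJ)/def2-SVP in the gas phase wherever nothing else is named, with each barrier counted from the complex of the two partners.

Take the shifts one basis set after another. For the Pople-type basis, set against B3LYP-D3(BJ)/def2-SVP, B3LYP-D3(BJ)/6-31G(d)//B3LYP-D3(BJ)/def2-SVP lowers the barrier, counted from the complex of the two partners, by 1.9 kcal/mol, both in electronic energy in the gas phase. For the triple-zeta basis, set against B3LYP-D3(BJ)/def2-SVP, B3LYP-D3(BJ)/def2-TZVP//B3LYP-D3(BJ)/def2-SVP raises the barrier, counted from the complex of the two partners, by 1.1 kcal/mol, both in electronic energy in the gas phase.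

With the shifts in hand, you can turn to the barriers themselves. At the geometry's own level the climb to the saddle point is a barrier of 16.4 kcal/mol in electronic energy above the complex of the two partners at B3LYP-D3(BJ)/def2-SVP in the gas phase. The single points on the same structures yield a barrier of 14.5 kcal/mol in electronic energy above the complex of the two partners at B3LYP-D3(BJ)/6-31G(d)//B3LYP-D3(BJ)/def2-SVP in the gas phase. The remaining level has a barrier of 17.5 kcal/mol in electronic energy above the complex of the two partners at B3LYP-D3(BJ)/def2-TZVP//B3LYP-D3(BJ)/def2-SVP in the gas phase.

And what does the step release once the ring is closed? The geometry's own level comes out with a reaction energy of -73.1 kcal/mol in electronic energy between the minima at the two ends of the path at B3LYP-D3(BJ)/def2-SVP in the gas phase. Next in the same order stands a reaction energy of -76.9 kcal/mol in electronic energy between the minima at the two ends of the path at B3LYP-D3(BJ)/6-31G(d)//B3LYP-D3(BJ)/def2-SVP in the gas phase. The list closes with a reaction energy of -68.6 kcal/mol in electronic energy between the minima at the two ends of the path at B3LYP-D3(BJ)/def2-TZVP//B3LYP-D3(BJ)/def2-SVP in the gas phase. Outside that comparison, ωB97M-V/def2-TZVP, which benchmarks usually find more accurate, gives this step a reaction energy of -79.8 kcal/mol on the same geometries. ωB97M-V/def2-TZVP also gives this step a barrier of 18.8 kcal/mol, though it may overshoot there.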